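Student: When `N/C=C(/N)N(N)O` gives off dihydrogen, what happens along the path, and how high is the climb?

Tutor: Start with what the drawing shows, `NN(O)/[C:4](=[CH:3]\[NH2:8])[NH2:9]>>[H][H].[H]/[N:9]=[C:4](\N(N)O)[C-:3]=[NH2+:8]`. C3 and C4 are joined by a double bond. C3 carries the hydrogen H3 and the amino nitrogen N8. C4 carries the amino nitrogen N9, which bears H9, and also a nitrogen that holds a hydroxyl group and a further amino group. The products are `[H][H]` and `[H]/[N:9]=[C:4](/[C-:3]=[NH2+:8])N(N)O`. Two bonds to hydrogen go: C3-H3 breaks and N9-H9 breaks. One new bond, H9-H3, forms. In the product C3 is drawn with a negative formal charge and N8 with a positive one, C3-C4 has dropped to a single bond, C3-N8 has risen to a double bond, and N9 is now doubly bonded to C4. The reacting atoms H3, C3, C4, N9 and H9 make a ring of five atoms at the transition state.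

What would one expect from the structures alone? A forecaster who saw no numbers reasoned that two strong bonds to hydrogen have to be given up while the new bond closes through a tight ring, so the barrier should lie well above that of an ordinary hydrogen shift. The forecaster thought that the amino group on C3 would ease this somewhat by taking up the electron pair left on carbon, but that mistakes its role: the amino group is a π donor, and the pair stays on carbon. The forecaster argued that a charge-separated product without a surrounding medium should be costly, so the transition state should come late. On the sequence, it reasoned that carbon would release its hydrogen more readily than nitrogen, so C3-H3 should change before H9-H3. The forecaster pictured the motions overlapping in a single sweep, so the path should run in one stage.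

Now walk the path. Two conventions are needed: unless something else is named, an energy here is an electronic energy at B3LYP-D3(BJ)/def2-SVP in the gas phase, and a barrier is counted from the minimum at the reactant end of the path, and by bond order is meant the Wiberg bond order in the IAO basis.

Look at the three changing bonds on the way up, with an eye on the distance between the two hydrogens: at 26% of the stretch of the path in which the bonds change the electronic energy at B3LYP-D3(BJ)/def2-SVP in the gas phase is 65.4 kcal/mol above the minimum at the reactant end of the path, with H9-H3 at 1.14 Å (bond order 0.21), C3-H3 at 1.34 Å (0.66), N9-H9 at 1.30 Å (0.59).

Where is the top? The calculation gives a barrier of 74.5 kcal/mol in electronic energy above the minimum at the reactant end of the path at B3LYP-D3(BJ)/def2-SVP in the gas phase. On the same geometries the calculation gives a barrier of 79.9 kcal/mol in electronic energy above the minimum at the reactant end of the path at ωB97M-V/def2-TZVP//B3LYP-D3(BJ)/def2-SVP in the gas phase. On the height: the blind forecast of 72.0 kcal/mol for the barrier in electronic energy above the minimum at the reactant end of the path at B3LYP-D3(BJ)/def2-SVP in the gas phase lies 2.5 kcal/mol under the calculated value.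

As for its place on the path, the transition state comes at 47% of the stretch of the path in which the bonds change. On the position: the blind forecast that the transition state would be late holds: judged by how far the bond changes have come, the transition state is late.

Next, ask how the two hydrogens stand to each other and to their old partners at the top; the calculation finds that at the transition state, H9-H3 is less advanced than N9-H9. On the sequence of the carbon's bond to hydrogen and the new bond: the blind forecast that C3-H3 would change before H9-H3 along the path has the numbers leaning for it: the bond orders on the way up put C3-H3 ahead, though the lead is not wide enough on every measure for a firm call.

Then go to the product end and look at the same three distances once again, now with the dihydrogen leaving: at 98% of the stretch of the path in which the bonds change the electronic energy at B3LYP-D3(BJ)/def2-SVP in the gas phase is 64.8 kcal/mol above the minimum at the reactant end of the path, with H9-H3 at 0.76 Å (bond order 0.90), C3-H3 at 2.10 Å (0.05), N9-H9 at 2.02 Å (0.05).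

There remains the shape of the whole path: the blind forecast that the path would run in one stage holds: the path runs in one stage.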